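I start from the drawing: `C[C:8]1=[CH:1][CH:7]=[CH:6]CC1.CC[C:4]#[C:9]C(C)=O>>CC[C:4]1=[C:9](C(C)=O)[C@H:6]2CC[C@:8]1(C)[CH:1]=[CH:7]2`. C8 carries a methyl group. C4 carries an ethyl group. C9 carries the acetyl group. C8 and C6 are the ends of the diene, and both sit in a six-membered ring. Two bonds form: C8-C4 and C6-C9. C1-C7 rises to a double bond. C8-C1 and C7-C6 each drop to a single bond. C4-C9 drops to a double bond. The atoms C8, C1, C7, C6, C9 and C4 make up a new six-membered ring in the product.

The step drawn here, read from left to right, is a Diels-Alder reaction with an alkyne as the dienophile.

Turning an acyl group about its bond to the alkyne carbon can give more than one saddle point, and only one of them is given here, so its barrier is not shown to be the lowest; in a check of twelve reactions of ester and ketone alkynes (b3lyp-d3bj with def2-svp, three starts each, one group turned) two or three were found, the next about as high as the lowest on ten.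

How high should this barrier be? I begin with a blind forecast. The forecaster reasoned that the ring would hold the diene in its reactive shape. It reasoned that the acetyl group on C9 would lower the empty orbital of the alkyne, and that the methyl group on C8 would raise the filled orbital of the diene. The forecaster judged that joining C8 to C4 would be the electronically weaker orientation. It expected a cost on the side where the fully substituted C8 would meet the ethyl-bearing C4. It expected an internal alkyne to be a slower partner than a terminal one. The forecaster concluded that the barrier would sit somewhat above that of a simple activated case.

And the reaction energy? The forecaster reasoned that two pi bonds would be traded for two sigma bonds. It expected the new alkene to stay conjugated with the carbonyl. It expected a penalty from the adjacent methyl and ethyl groups. The forecaster concluded that the step would still run downhill.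

Now I need numbers. Energies are given in electronic energy at ωB97M-V/def2-TZVP//B3LYP-D3(BJ)/def2-SVP in the gas phase and a barrier is counted from the separated molecules, unless something else is named. The climb comes to a barrier of 20.5 kcal/mol at ωB97M-V/def2-TZVP//B3LYP-D3(BJ)/def2-SVP in the gas phase, in electronic energy, above the separated molecules. The blind forecast of 24.0 kcal/mol for the barrier in electronic energy above the separated molecules at ωB97M-V/def2-TZVP//B3LYP-D3(BJ)/def2-SVP in the gas phase proved 3.5 kcal/mol too high.

I move on to the kind of energy. Zero-point energy is the vibrational energy that a molecule keeps even at absolute zero. With that term included, I get a barrier of 22.0 kcal/mol at ωB97M-V/def2-TZVP//B3LYP-D3(BJ)/def2-SVP in the gas phase, in electronic energy with zero-point energy, above the separated molecules. Enthalpy comes next, with a barrier of 21.4 kcal/mol at ωB97M-V/def2-TZVP//B3LYP-D3(BJ)/def2-SVP in the gas phase, in enthalpy, above the separated molecules. Free energy gives a barrier of 36.3 kcal/mol at ωB97M-V/def2-TZVP//B3LYP-D3(BJ)/def2-SVP in the gas phase, in free energy (harmonic, 1 atm), above the separated molecules. Treating the low modes after Grimme, I get a barrier of 36.5 kcal/mol at ωB97M-V/def2-TZVP//B3LYP-D3(BJ)/def2-SVP in the gas phase, in free energy (low modes after Grimme, 1 atm), above the separated molecules. Changing the standard state, I get a barrier of 34.4 kcal/mol at ωB97M-V/def2-TZVP//B3LYP-D3(BJ)/def2-SVP in the gas phase, in free energy (harmonic, 1 M), above the separated molecules. The low-mode version of that is a barrier of 34.6 kcal/mol at ωB97M-V/def2-TZVP//B3LYP-D3(BJ)/def2-SVP in the gas phase, in free energy (low modes after Grimme, 1 M), above the separated molecules.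

Next I keep the geometries and change the level. One set of structures, the saddle point and the minima on both sides as optimised at B3LYP-D3(BJ)/def2-SVP, gives a barrier in electronic energy above the separated molecules in the gas phase of 13.9 kcal/mol at B3LYP-D3(BJ)/def2-SVP, 13.3 kcal/mol at B3LYP-D3(BJ)/6-31G(d), 21.0 kcal/mol at ωB97X-D/6-311+G(d,p) and 20.5 kcal/mol at ωB97M-V/def2-TZVP. I compare each against the level of the geometry. Going from B3LYP-D3(BJ)/def2-SVP to B3LYP-D3(BJ)/6-31G(d)//B3LYP-D3(BJ)/def2-SVP, in electronic energy in the gas phase, moves the barrier, counted from the separated molecules, by 0.6 kcal/mol: the two values count as about the same. Likewise, going from B3LYP-D3(BJ)/def2-SVP to ωB97X-D/6-311+G(d,p)//B3LYP-D3(BJ)/def2-SVP, in electronic energy in the gas phase, raises the barrier, counted from the separated molecules, by 7.1 kcal/mol.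

Solvent comes last. Going from the gas phase to a conductor-like polarizable continuum model of acetonitrile at B3LYP-D3(BJ)/def2-SVP, in electronic energy, moves the barrier, counted from the separated molecules, by 1.0 kcal/mol: the two values count as about the same. With the second model, going from the gas phase to the SMD (solvation model based on density) continuum model of acetonitrile at B3LYP-D3(BJ)/def2-SVP, in electronic energy, raises the barrier, counted from the separated molecules, by 2.5 kcal/mol. I turn to the other solvent. Going from the gas phase to a conductor-like polarizable continuum model of toluene at B3LYP-D3(BJ)/def2-SVP, in electronic energy, moves the barrier, counted from the separated molecules, by 0.6 kcal/mol: the two values count as about the same. Again with the second model, going from the gas phase to the SMD (solvation model based on density) continuum model of toluene at B3LYP-D3(BJ)/def2-SVP, in electronic energy, raises the barrier, counted from the separated molecules, by 2.7 kcal/mol.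

Where does the step lead? The path has a reaction energy of -36.5 kcal/mol at B3LYP-D3(BJ)/def2-SVP in the gas phase, in electronic energy, between the minima at the two ends of the path. It also has a reaction energy of -39.5 kcal/mol at ωB97M-V/def2-TZVP//B3LYP-D3(BJ)/def2-SVP in the gas phase, in electronic energy, between the minima at the two ends of the path. The step has a reaction energy of -50.1 kcal/mol at ωB97M-V/def2-TZVP//B3LYP-D3(BJ)/def2-SVP in the gas phase, in electronic energy, between the separate, relaxed molecules of the two sides. The blind forecast of -41.0 kcal/mol for the reaction energy in electronic energy between the separate, relaxed molecules of the two sides at ωB97M-V/def2-TZVP//B3LYP-D3(BJ)/def2-SVP in the gas phase proved 9.1 kcal/mol too high.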